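The forecaster had the drawing of the step and the list of bonds that change, and no number from the calculation. The drawing is this: `C1C[NH+:3]([C@@]([O-:2])(OCC(F)(F)F)[C@@H](NS(=O)(=O)c2cc3oc([nH]c3cc2)=O)CCSC)CC1.c1cc[c:1]([nH:7]c1)=[O:10]>>C(F)(CO[C@@]([OH:2])([C@@H](NS(=O)(=O)c1ccc2c(c1)oc([nH]2)=O)CCSC)[N:3]1CCCC1)(F)F.c1cc[n:7][c:1](c1)[OH:10]`.

In kind, the step is a proton relay by way of 2-pyridone which converts a zwitterionic tetrahedral adduct into the neutral one.

In the substrate, O2 carries the negative charge and N3 the positive one. Both sit on the same carbon, which also bears the trifluoroethoxy group. N3 also carries H3. In the pyridone, H7 sits on the ring nitrogen N7, and O10 is double-bonded to C1. Two bonds form, O2-H7 and H3-O10, and two break, N3-H3 and N7-H7. O10-C1 turns into a single bond.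

The forecaster thought O2 should be an extremely strong base and the ammonium nitrogen beside it a fair acid. It reasoned that two separated charges should be poorly stabilised here. It expected neutralising them to release a lot of energy even after paying for the less favoured hydroxypyridine tautomer. The forecaster concluded that a strongly downhill step with its partners lined up should go easily. It also expected both proton shifts to be light-atom motions across short contacts.

For the shape of the saddle point, the forecaster pictured O2 pulling H7 off first as the most strongly driven transfer. That pull should make O10 basic only afterwards. The forecaster expected H3 to sit on N3 in the transition structure for that reason, with N3-H3 only modestly stretched. It expected H3-O10 to remain long but well inside a strong contact.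

Now the calculation. The coordinates and energies were taken from OrbMol v2 (a neural network potential). Barriers start from the reactant-side minimum, in gas-phase free energy (298 K and 1 atm, low modes treated after Grimme), unless noted; at the start of the path the molecules lie together as a single complex.

How high is the climb? The calculation arrives at a barrier that comes to 1.4 kcal/mol. The blind forecast of 4.0 kcal/mol for the barrier ended up 2.6 kcal/mol too high. The barrier belongs to a single starting conformer.

Next, the bonds around H7. The ring nitrogen of the pyridone carries this hydrogen with an N7-H7 separation of 1.05 Å at the reactant end. Between the two heavy atoms, the optimised structure has N7-H7 of length 1.34 Å at the transition state, alongside an O2-H7 distance of 1.16 Å at the saddle point. The neutral adduct carries H7 on its oxygen with O2-H7 of length 0.99 Å in the path's last minimum.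

GFN2-xTB yielded the Wiberg bond orders. The count around H7 gives N7-H7 with a bond order of 0.37 at the transition state and O2-H7 with a bond order of 0.50. The carbonyl of the pyridone contributes O10-C1 with a bond order of 1.38. The count around H3 gives N3-H3 with a bond order of 0.68 and H3-O10 with a bond order of 0.20.

Now the distances around H3. The ammonium nitrogen carries this hydrogen with an N3-H3 distance of 1.04 Å at the start of the path. Next comes an N3-H3 distance of 1.10 Å in the transition state. The forecast of 1.12 Å for N3-H3 ended up 0.02 Å too long.

The hydroxyl group of the new ring carries H3 with an H3-O10 length of 1.00 Å at the path's product end. Then comes an H3-O10 distance of 1.49 Å at the saddle. The guess of 1.47 Å for H3-O10 ended up 0.02 Å too short. The potential approximates ωB97M-V in def2-TZVPD. The energy of the saddle point was lowered by three tenths of a kcal/mol, to match DFT on similar steps.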